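A: Look at the reactant as drawn, `[H]/N=C/O[CH2:4][C:3]#[N:2]`. The methylene carbon C4 sits between an ether oxygen and a cyano group, C3 triply bonded to N2. On the other side of the oxygen stands a formimidate carbon that bears one hydrogen and is doubly bonded to an imine nitrogen.

B: Which bonds change in the channels you want to discuss?

A: Two channels. In channel 1 the cyano group is turned round on C4: C4-C3 breaks and C4-N2 forms. The product is the isocyanide `[H]/N=C/O[CH2:4][N+:2]#[C-:3]`, with a formal positive charge on N2 and a formal negative charge on C3. The whole formimidate part is the same in both drawings.

B: And channel 2?

A: With its own labels the reactant reads `[H]/N=[CH:5]/[O:7][CH2:4][C:3]#[N:2]`. Here the hydrogen H5 on the formimidate carbon C5 changes its partner: C5-H5 breaks and N2-H5 forms. The ether bond O7-C4 breaks as well. The drawn products are `C=C=N` and `N=C=O`, two molecules that the data set optimised in one structure.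

B: Count the reacting atoms for me.

A: H5, C5, O7, C4, C3 and N2. At the transition state of channel 2 they form a ring of six atoms. In the drawings C5-O7 rises to a double bond, C4-C3 rises to a double bond, and the triple bond C3-N2 drops to a double bond.

B: What is open, then? How far have the changing bonds come at each saddle point? How evenly do they change? How high is each barrier?

A: A word on the measures: charges are IAO charges and bond orders are Wiberg bond orders in the IAO basis, at B3LYP-D3(BJ)/def2-SVP on the data set's geometries. For the isocyanide channel, the two forming and breaking bonds have made 41% of their change in bond order on average at the transition state of channel 1. For the fragmentation, the three forming and breaking bonds have made 53% of their change in bond order on average at the transition state of channel 2.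

B: Where does that place the two saddle points?

A: By the calculation, the transition state is central in both channels.

B: And how evenly do the bonds change within each one?

A: On that measure, the synchronicity at the transition state of channel 1, 0.86, is smaller than that at the transition state of channel 2, 0.94.

B: How is the charge spread over the reacting atoms?

A: The three atoms that matter in the cyano turn are C3 with a charge of -0.09 e at the transition state of channel 1, C4 with a charge of 0.04 e and N2 with a charge of -0.19 e.

B: And in the six-membered ring?

A: The hydrogen and its two partners come out as H5 with a charge of 0.16 e at the transition state of channel 2, C5 with a charge of 0.28 e and N2 with a charge of -0.24 e. The two atoms of the ether bond are O7 with a charge of -0.33 e and C4 with a charge of -0.17 e.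

B: Now the energies. What is the convention?

A: Throughout, unless something else is named, an energy here is an electronic energy at ωB97X-D3/def2-TZVP in the gas phase, and a barrier is counted from the reactant as the data set optimised it. The energies at ωB97X-D3/def2-TZVP are those of the data set of Grambow, Pattanaik and Green; the set checked for each saddle point that the motion of the imaginary mode fits the bonds that change and reports no path followed down from any of them; bond orders, charges and any energy named at B3LYP-D3(BJ)/def2-SVP are ours, on the data set's geometries.

B: What do the two product sides look like in energy?

A: Set side by side, the reaction energy in electronic energy at ωB97X-D3/def2-TZVP in the gas phase (between the two sides as the data set optimised them) on channel 2, 5.0 kcal/mol, is lower than that on channel 1, 18.5 kcal/mol.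

B: And the barriers from the common reactant?

A: The computed heights say that going from channel 1 to channel 2 raises the barrier in electronic energy at ωB97X-D3/def2-TZVP in the gas phase (above the reactant as the data set optimised it) by 14.0 kcal/mol, from 59.2 kcal/mol to 73.2 kcal/mol.

B: What can be said of the outcome?

A: No winner is named among these channels: the data set holds further channels from this reactant that are not told here.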